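Question: for the addition of an alcohol's carbon-hydrogen bond across a three-atom ylide, how high is the barrier, how long are the forming bonds at the transition state, and where on the way does that transition state lie?

The forecaster could see the drawn structures, the list of bonds that change and the level asked for; it could see no energy, no length and no bond order. The structures are these: partner A is `C/[CH:8]=[NH+:5]\[CH-:1]N`, which bears C1, N5 and C8, and partner B is `C[CH:6](C)O`, which bears H6 and C6. In partner A the carbon C1 carries a formal negative charge and an amino group, N5 carries the formal positive charge, and C8 is drawn with a double bond to N5. In partner B the carbon C6 bears a hydroxyl group, two methyl groups and H6. The whole change reads `C/[CH:8]=[NH+:5]\[CH-:1]N.C[CH:6](C)O>>C[CH2:8][NH:5][CH:1](N)[C:6](C)(C)O`. C6-C1 forms, C8-H6 forms and C6-H6 breaks, and in the product N5 is a neutral amine nitrogen. The reacting atoms C1, N5, C8, H6 and C6 make a ring of five atoms at the transition state.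

From these structures the forecaster reasoned that a five-atom ring would be a less comfortable arrangement than a six-atom one. It reasoned that moving a hydrogen from one carbon to another should be costly in itself. The forecaster judged the ylide reactive, and it judged the alcohol a poor giver of its hydrogen. The approach of C1 to the trisubstituted C6 was expected to be difficult. The forecaster concluded that the barrier should be that of an insertion into an unactivated carbon-hydrogen bond, mistaking C6-H6 for such a bond when it is in fact activated by the hydroxyl group on C6. The loss of the charge separation was expected to release much energy, which should push the transition state toward the reactants. The forecaster argued that the hydrogen would still have to reach a place about midway between its two carbons, and it concluded that the transition state would be central. The carbon-carbon contact was expected to be long, since the forecaster thought it would trail the hydrogen transfer. H6 was expected to be roughly shared between C6 and C8.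

Now the calculation, beginning with geometry. The optimised saddle point has C6-C1 measuring 2.90 Å at the transition state, against C6-C1 measuring 1.56 Å at the product end of the path. The blind forecast of 2.25 Å for C6-C1 at the transition state came out 0.65 Å too short. The hydrogen comes next: the same structure shows C8-H6 measuring 1.30 Å, and C8-H6 at the transition state, 1.30 Å, is shorter than C6-H6, 1.55 Å. On this distance, the blind forecast of 1.45 Å for C8-H6 at the transition state came out 0.15 Å too long, which counts as a hit.

For the bonding itself, bond orders are Wiberg bond orders in the IAO basis and charges are IAO charges, at B3LYP-D3(BJ)/def2-SVP. By that count C8-H6 has made 60% of its change in bond order at the transition state, C6-H6 has made 60% of its change in bond order and C6-C1 has made 19% of its change in bond order. Across the set, the three forming and breaking bonds have made 47% of their change in bond order on average. As to the position on the path, the blind forecast that the transition state would be central holds: this is a central transition state. The motion over the top has a single imaginary frequency of 1000i cm-1, and within it C6-H6 makes up 56% of the stretching of the three forming and breaking bonds in the imaginary mode while C6-C1 makes up 0% of the stretching of the three forming and breaking bonds in the imaginary mode.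

The energy remains. For what comes now, the level is ωB97M-V/def2-TZVP//B3LYP-D3(BJ)/def2-SVP in the gas phase and the energies are given in electronic energy, unless something else is named; a barrier is counted from the separated molecules. Splitting the climb into its parts, the electronic distortion energy of partner A at B3LYP-D3(BJ)/def2-SVP in the gas phase, 22.0 kcal/mol, is smaller than that of partner B, 44.1 kcal/mol. Against this cost stands an electronic interaction energy of -44.5 kcal/mol between the two distorted partners at the transition state at B3LYP-D3(BJ)/def2-SVP in the gas phase. The geometry level itself yields a barrier in electronic energy above the separated molecules at B3LYP-D3(BJ)/def2-SVP in the gas phase that comes to 21.5 kcal/mol. The single-point energy on that geometry leads to a barrier in electronic energy above the separated molecules at ωB97M-V/def2-TZVP//B3LYP-D3(BJ)/def2-SVP in the gas phase that comes to 26.5 kcal/mol. The blind forecast of 30.0 kcal/mol for the barrier in electronic energy above the separated molecules at ωB97M-V/def2-TZVP//B3LYP-D3(BJ)/def2-SVP in the gas phase came out 3.5 kcal/mol too high.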